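On seeing the two reactants, the forecaster thought of a dipole adding to a single bond where a double bond would be the usual partner. The reactants are `[O-:1][NH+:9]=[CH2:4]` and `O=[C:8](O)[CH3:6]`, and the product is the one molecule `O=[C:8](O)[O:1][NH:9][CH2:4][CH3:6]`. Read off the drawn structures, C4-C6 forms, C8-O1 forms and C6-C8 breaks, while C4-N9 drops to a single bond. The reacting atoms O1, N9, C4, C6 and C8 make up a ring of five atoms at the transition state.

The forecaster reasoned that breaking a carbon-carbon single bond in one act would be intrinsically costly. It reasoned that the methyl carbon C6 would have to be partly bonded to both C8 and C4, and it thought that a saturated carbon would offer poor stabilisation for such an arrangement. The forecaster judged that the carboxyl group would help only in making C8 a reasonable target for O1. The barrier was therefore expected to stand above those of ordinary cycloadditions, among those of insertions into single bonds. On geometry, the forecaster argued that the methyl transfer and the oxygen attack would have to go on jointly, and it concluded that the transition state should be central. The forecaster expected the new carbon-carbon contact to be long, since it thought that such bonds form late. It expected the new carbon-oxygen contact to be the shorter of the two, since it pictured the attack of O1 on C8 as running slightly ahead.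

Now the saddle point as the calculation has it. The geometry there shows 2.21 Å for C4-C6 and 1.59 Å for C8-O1 and 2.00 Å for C6-C8 at the transition state. A word on terms is needed next: by bond order is meant the Wiberg bond order in the IAO basis, by charge the IAO charge, at B3LYP-D3(BJ)/def2-SVP on the data set's geometries. For the two new bonds the calculation gives a C4-C6 bond order of 0.38 at the transition state and a C8-O1 bond order of 0.67. For the carbon-carbon bond of the acid it gives a C6-C8 bond order of 0.48. Within the dipole the calculation gives a C4-N9 bond order of 1.42 and an N9-O1 bond order of 1.06. On how far each new bond has come: C4-C6 has made 38% of its change in bond order, and C8-O1 has made 62% of its change in bond order. For the carbon-carbon bond of the acid, C6-C8 has made 51% of its change in bond order. Over all three, the three forming and breaking bonds have made 50% of their change in bond order on average. On the two new bonds set side by side: at the transition state, C8-O1 is further along than C4-C6. The charges of the calculation put -0.52 e on C6 at the transition state and 0.57 e on C8; the two ends of the dipole carry -0.11 e on C4 and -0.32 e on O1.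

The question of height remains, and a convention is needed for it: what follows is electronic energy at B3LYP-D3/TZVP in the gas phase wherever nothing else is named, with each barrier counted from the separate reactants, each as the data set optimised it on its own. The RGD1 data set reports no path followed from this saddle point at a DFT level; it assigned the saddle point to this reaction with a trained classifier; the energies, at B3LYP-D3/TZVP, are the set's own, and the bond orders and charges are ours, at B3LYP-D3(BJ)/def2-SVP on the set's geometries. What is shown, then, is a saddle point with its assignment as just described. For the forward direction the calculation gives a 60.8 kcal/mol barrier in electronic energy at B3LYP-D3/TZVP in the gas phase (above the separate reactants, each as the data set optimised it on its own). Between the two sides it gives a reaction energy of -26.4 kcal/mol in electronic energy at B3LYP-D3/TZVP in the gas phase (between the molecules of the two sides, each as the data set optimised it on its own). For the way back it gives a reverse barrier in electronic energy at B3LYP-D3/TZVP in the gas phase (above the product as the data set optimised it on its own) that comes to 87.3 kcal/mol.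

The verdicts can now be taken item by item. On the barrier: the blind forecast of 60.0 kcal/mol for the barrier in electronic energy at B3LYP-D3/TZVP in the gas phase (above the separate reactants, each as the data set optimised it on its own) was 0.8 kcal/mol too low, which counts as a hit. On the position of the saddle point: the blind forecast that the transition state would be central holds: the transition state is central. On the new carbon-carbon contact: the blind forecast of 2.20 Å for C4-C6 at the transition state was 0.01 Å too short, which counts as a hit. On the new carbon-oxygen contact: the forecast of 2.00 Å for C8-O1 was 0.41 Å too long.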